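`FC(F)[CH:4]1[CH:2]=[CH:8][CH2:10][CH:1]=[CH:6]1>>FC(F)[c:4]1[cH:2][cH:8][cH:10][cH:1][cH:6]1.[H][H]`

`c1cc([CH:4]2[CH:2]=[CH:8][CH2:10][CH:1]=[CH:6]2)ccn1>>c1cc(-[c:4]2[cH:2][cH:8][cH:10][cH:1][cH:6]2)ccn1.[H][H]`

Taken from left to right as drawn, the one reaction is a loss of dihydrogen from a cyclohexa-1,4-diene to an arene and so is the other.

The difluoromethyl member and the 4-pyridyl member share one six-membered carbon ring, with the atoms C4, C2, C8, C10, C1 and C6 in ring order, and the same labels mark the same positions in each. On the left-hand side of each reaction stands one molecule: its ring has the double bonds C2-C8 and C1-C6, C4 carries H4 and the varied group, and C10 carries H10 and a second hydrogen. On the right-hand side stand two molecules, an arene and dihydrogen. The new bond between hydrogens is H4-H10, and H4-C4 and C10-H10 are gone. In the ring, C4-C2, C4-C6, C8-C10 and C10-C1, drawn single on the left, gain double-bond character, and C2-C8 and C1-C6, drawn double on the left, become bonds of the arene ring. The group that changes is the substituent on C4. In the difluoromethyl member it is a carbon bearing two fluorine atoms and one hydrogen; in the 4-pyridyl member it is a pyridine ring joined through the carbon opposite its nitrogen. On both sides it stands directly on C4, an atom whose bonds change, three ring bonds from C10, the atom that gives up H10.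

At neither level is a structure relaxed again: reactants and products stand as optimised at B3LYP-D3(BJ)/def2-SVP; for both members the reaction energy is taken between the separate, relaxed molecules of the two sides, right-hand side less left-hand side; only the level changes; the reaction energies stay electronic and in the gas phase; reaction energies are ranked with their signs, the more negative being the lower, and not ranked at 1.0 kcal/mol or less apart. At M06-2X/def2-TZVP the reaction energy of the difluoromethyl member is 1.2 kcal/mol and that of the 4-pyridyl member -3.6 kcal/mol; the 4-pyridyl member's reaction energy is the lower of the two, by 4.8 kcal/mol. The difluoromethyl member has a reaction energy of 2.7 kcal/mol at ωB97M-V/def2-TZVP, the 4-pyridyl member one of -1.7 kcal/mol; the difference comes to 4.4 kcal/mol, and the lower value belongs to the 4-pyridyl member. On paper, the 4-pyridyl member's reaction forwards and the difluoromethyl member's backwards add up to an exchange, whose energy is the 4-pyridyl member's reaction energy less the difluoromethyl member's. Putting ωB97M-V/def2-TZVP in place of M06-2X/def2-TZVP shifts the difluoromethyl member's reaction energy by +1.5 kcal/mol and the 4-pyridyl member's by +1.9 kcal/mol: the difference goes from -4.8 kcal/mol to -4.4 kcal/mol, a change of 0.4 kcal/mol. From 71 reactions of this class 107 pairs were formed and counted: by size, reaction energies shift by 1.5 kcal/mol in the median and differences change by 0.1 kcal/mol; eight in ten differences change by no more than 0.2 kcal/mol; for the 45 pairs that can be ranked at M06-2X/def2-TZVP, the ranking at ωB97M-V/def2-TZVP is the same in 43, reversed in none and too close to call in 2; that count includes this pair. Given a further pair from this class, the difference at M06-2X/def2-TZVP serves as the estimate at ωB97M-V/def2-TZVP, to within 0.2 kcal/mol eight times out of ten; in 43 of the 45 ranked pairs the lower member stays the same; single reaction energies are shifted at least twice as much, 1.5 kcal/mol against 0.1 kcal/mol in the median; what is measured is the change of level, not the error of either level. Carried over unchanged, this pair's difference would be off by 0.4 kcal/mol, outside the 0.2 kcal/mol allowed; and the 4-pyridyl member keeps the lower reaction energy from M06-2X/def2-TZVP to ωB97M-V/def2-TZVP.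

How often such an estimate holds was counted on some computed cases of the class; for further cases it may hold less often.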